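What can be read off the drawn structures before any energy is known? The diene `[CH2:2]=[CH:8][C:3](=[CH2:7])C(F)(F)F` meets the nitroalkene `[CH2:5]=[C:4](C)[N+](=O)[O-]`. Two bonds form, C2-C5 and C7-C4, and a six-membered ring closes. C4 bears a methyl group and the nitro group, while C5 is a methylene end. The varied group stands on C3. C3 takes part in neither new bond, but it is joined directly to C7. In the second member, `[CH2:2]=[CH:8][C:3](=[CH2:7])C`, a methyl group stands at C3 where the trifluoromethyl group stood, and the nitroalkene is unchanged. The path considered is exo in both members.

What would one guess from this alone? The forecaster reasoned that the nitroalkene is electron-poor and that the barrier should depend on how much electron density the diene can offer. It reasoned that a methyl group on C3 would feed density into the diene, whereas a trifluoromethyl group would pull density out. The forecaster also thought that the larger trifluoromethyl group would press on the C7-C4 end, where C4 becomes quaternary. It expected the methyl member to have the lower barrier, with a clear gap between the two.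

Which convention do the energies use? Throughout, what follows is electronic energy at ωB97M-V/def2-TZVP on geometries from B3LYP-D3(BJ)/def2-SVP in the gas phase wherever nothing else is named, with each barrier counted from the separated molecules. On the order of the two members: the blind forecast that the methyl member would have the lower barrier does not hold: the barrier in electronic energy above the separated molecules at ωB97M-V/def2-TZVP//B3LYP-D3(BJ)/def2-SVP in the gas phase for the methyl member, 18.3 kcal/mol, is higher than that for the trifluoromethyl member, 16.0 kcal/mol. The blind forecast of 3.0 kcal/mol for the gap by which the methyl member would lie below the other, both barriers taken in electronic energy above the separated molecules at ωB97M-V/def2-TZVP//B3LYP-D3(BJ)/def2-SVP in the gas phase, came out 5.3 kcal/mol too large. Set side by side, the barrier in electronic energy above the separated molecules at ωB97M-V/def2-TZVP//B3LYP-D3(BJ)/def2-SVP in the gas phase of the trifluoromethyl member lies 2.3 kcal/mol below that of the methyl member.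

How far along are the saddle points? A word on definitions comes before that: the bond orders are of Wiberg's kind, in the IAO basis and the charges are IAO charges, at B3LYP-D3(BJ)/def2-SVP. In the optimised structures the transition state is early in both members. What is known about the two new bonds? For one member the calculation settles it: C2-C5 is further along than C7-C4 at the transition state of the methyl member. What do the two saddle points share? According to the computed bond orders and charges, the two members are about the same in the mean share of their change in bond order that the two forming bonds have made, the charge on C2, the charge on C7, the charge on C5, the charge on C4 and the synchronicity, all at the transition state.

Where does each step end? For the products, the reaction energy in electronic energy between the separate, relaxed molecules of the two sides at ωB97M-V/def2-TZVP//B3LYP-D3(BJ)/def2-SVP in the gas phase for the methyl member, -50.5 kcal/mol, is higher than that for the trifluoromethyl member, -52.6 kcal/mol. Does the level of the geometries tell anything about the two barriers? There, the barrier in electronic energy above the separated molecules at B3LYP-D3(BJ)/def2-SVP in the gas phase for the trifluoromethyl member, 8.4 kcal/mol, is lower than that for the methyl member, 10.9 kcal/mol.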